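`COc1c2[c:8]([OH:10])[c:3]([cH:1]c(c2ccc1)-c1ccc(c2c1cccc2OC)O)-[c:7]1[cH:4]cc(c2[c:6]1[cH:2]ccc2OC)O`

The part that moves is the single bond C7-C3, and your question was what it takes to swing the outer naphthalene around it. `COc1c2[c:8]([OH:10])[c:3]([cH:1]c(c2ccc1)-c1ccc(c2c1cccc2OC)O)-[c:7]1[cH:4]cc(c2[c:6]1[cH:2]ccc2OC)O` Read the drawing as three naphthalene units in a chain, each built from two fused six-membered rings, with a methoxy group on one ring and a hydroxy group on the other. The middle unit holds the outer one through C3, and the third unit hangs from the far side of that middle unit. Both geometries and energies were taken from a neural network potential, OrbMol v2. Start and end carry the same drawing, with every bond kept, and all the atoms on the C7 side swing around the axis as a block. The motion is a biaryl-type turn through the plane. Now read the atoms that have to slide past each other. Next to the axis, C4 bears a hydrogen, C6 belongs to a fused ring, C1 bears a hydrogen and C8 bears a hydroxy group. H2 sits on the ring carbon bonded to C6, on the same edge of the outer unit as the axis.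

The drawing leaves several things open. Which atom meets which on the way through? How far from the plane does the outer unit sit at each stop? How near do the atoms come to each other? What does the passage cost, and does either end lie below the other?

Take the pairing first. At the saddle point C6 faces C1 and C4 faces C8. Then follow the angle about the axis. In the first minimum the twist about C7-C3 is about 70°, at the saddle point 15°, in the second minimum about 65°. The torsion C6-C7-C3-C8 measures 160° at the saddle point. Next come the contacts on each edge. Where C6 passes C1, H2···H1 closes to 1.63 Å in the transition structure. At the transition state, where C4 meets C8, H4···O10 is down to 2.01 Å. Two readings of the frame finish the shape. The angle C6-C7-C3 reads 126° at the transition state, against 121° in the first minimum and 121° in the second minimum. C7-C3 moves from 1.49 Å through 1.51 Å at the saddle point to 1.49 Å. The potential was trained to match ωB97M-V with def2-TZVPD.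

With the shape in hand, turn to the energies. Gas-phase electronic energy is meant, counted from the starting form, save where noted. This passage carries a barrier of 20.2 kcal/mol in electronic energy and a free energy barrier of 21.6 kcal/mol at 298 K (low modes after Grimme). The path began from one initial conformer. End minus start is 0.0 kcal/mol in electronic energy, too little to call one the lower. In free energy at 298 K, end minus start is 0.0 kcal/mol. One limit remains to keep in mind when you answer your own question. Only this passage was computed, not the one that brings C6 past C8.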